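Let us put the starting triene on the board and read it: `Cl/[CH:11]=[C:8](c1ccccc1)/[CH:6]=[CH:9]\[CH:10]=[CH:1]/[CH3:2]`. C2 is a methyl carbon at one end of the chain, and H2 is one of its hydrogens. From C2 the chain runs through C1, C10, C9, C6 and C8 to C11. C1, C10, C9 and C6 each carry one hydrogen. C8 carries the phenyl ring, and C11 carries the chlorine atom and one hydrogen. Count along the chain from C2 as atom one: C6 is atom five and C11 is atom seven.

H2 has two places to go on this chain. Here is the one-five hydrogen shift as drawn: `Cl/C=C(c1ccccc1)/[CH:6]=[CH:9]\[CH:10]=[CH:1]/[CH3:2]>>Cl/C=C(\c1ccccc1)[CH2:6]/[CH:9]=[CH:10]\[CH:1]=[CH2:2]`. H2-C2 breaks and H2-C6 forms. C2-C1 and C10-C9 rise to double bonds, while C1-C10 and C9-C6 drop to single bonds. C6 becomes a methylene carbon beside C8, and the double bond that carries the chlorine atom stays as drawn.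

Now the one-seven hydrogen shift: `Cl/[CH:11]=[C:8](c1ccccc1)/[CH:6]=[CH:9]\[CH:10]=[CH:1]/[CH3:2]>>Cl[CH2:11]/[C:8](c1ccccc1)=[CH:6]\[CH:9]=[CH:10]/[CH:1]=[CH2:2]`. H2-C2 breaks here as well, and H2-C11 forms, on the carbon that bears the chlorine atom. C2-C1, C10-C9 and C6-C8 rise to double bonds, while C1-C10, C9-C6 and C8-C11 drop to single bonds. C11 ends up with two hydrogens and the chlorine atom.

What are the distances at each saddle point? How far has each bond come there? How high is each barrier, and where do the two products stand?

One convention for the board: bond orders are Wiberg bond orders in the IAO basis, at B3LYP-D3(BJ)/def2-SVP. We take the one-five shift to its saddle point, where the optimised structure has H2-C6 at 1.46 Å and H2-C2 at 1.43 Å at the transition state of the one-five hydrogen shift to ZZ-triene path. H2-C6 stands at 48% of its change in bond order, and H2-C2 stands at 52% of its change in bond order. Turning to the one-seven shift, its saddle point has H2-C11 at 1.36 Å and H2-C2 at 1.37 Å at the transition state of the one-seven hydrogen shift to ZZ-triene path. H2-C11 stands at 49% of its change in bond order, and H2-C2 stands at 53% of its change in bond order.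

Now we need energies. Unless something else is named, an energy here is an electronic energy at ωB97M-V/def2-TZVP on geometries from B3LYP-D3(BJ)/def2-SVP in the gas phase, and a barrier is counted from the reactant at its lowest located minimum. In the calculation, from the one-seven hydrogen shift to ZZ-triene path to the one-five hydrogen shift to ZZ-triene path the barrier in electronic energy above the reactant at its lowest located minimum at ωB97M-V/def2-TZVP//B3LYP-D3(BJ)/def2-SVP in the gas phase goes up by 11.8 kcal/mol, from 28.9 kcal/mol to 40.7 kcal/mol. The one-seven hydrogen shift to ZZ-triene path is favoured over the one-five hydrogen shift to ZZ-triene path, of the paths computed. Repeating the count with the method used for the geometries, the barrier in electronic energy above the reactant at its lowest located minimum at B3LYP-D3(BJ)/def2-SVP in the gas phase on the one-five hydrogen shift to ZZ-triene path, 38.8 kcal/mol, is higher than that on the one-seven hydrogen shift to ZZ-triene path, 22.8 kcal/mol. And the two products? Here the reaction energy in electronic energy between the separate, relaxed molecules of the two sides at ωB97M-V/def2-TZVP//B3LYP-D3(BJ)/def2-SVP in the gas phase on the one-seven hydrogen shift to ZZ-triene path, -1.5 kcal/mol, is lower than that on the one-five hydrogen shift to ZZ-triene path, 2.1 kcal/mol.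

What sets the two saddle points apart? We start with the bond that both paths break. H2-C2 at the transition state of the one-seven hydrogen shift to ZZ-triene path, 1.37 Å, is shorter than that bond at the transition state of the one-five hydrogen shift to ZZ-triene path, 1.43 Å. And how far has that bond come in its bond order? The share of its change in bond order that H2-C2 has made at the transition state of the one-seven hydrogen shift to ZZ-triene path, 53%, and that at the transition state of the one-five hydrogen shift to ZZ-triene path, 52%, are about the same.

Within each saddle point, how do the breaking bond and the forming bond stand to each other? H2-C2 and H2-C6 are about equally far along at the transition state of the one-five hydrogen shift to ZZ-triene path, and H2-C2 and H2-C11 are about equally far along at the transition state of the one-seven hydrogen shift to ZZ-triene path. Where on each path does the saddle point lie? The transition state is central in both paths.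

Does the H2-C2 distance at the transition state go along with the barrier here?

In this pair the lower barrier in electronic energy above the reactant at its lowest located minimum at ωB97M-V/def2-TZVP//B3LYP-D3(BJ)/def2-SVP in the gas phase goes with the shorter H2-C2 distance at the transition state.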